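Which bonds change in this step, and what stands at each reacting atom as drawn: `CC(C)CC[C:8]1(F)[N:7]=[N:6]1>>CC(C)CC[C:8]F.[N:7]#[N:6]`? The reacting carbon C8 bears a fluorine atom and a saturated chain of two methylene groups ending in an isopropyl group. As drawn, from left to right, this step is a loss of dinitrogen from a diazirine to a carbene. In the reactant `CC(C)CC[C:8]1(F)[N:7]=[N:6]1`, C8, N7 and N6 make up a three-membered ring, with a double bond between N7 and N6 and a single bond from each nitrogen atom to C8. C8 carries no hydrogen, and neither nitrogen atom carries a group of any kind. Two bonds break: C8-N7 and C8-N6. The ring is gone in the products. N7 and N6 now form dinitrogen, `N#N`, joined by a triple bond, and in `CC(C)CC[C:8]F` C8 is the carbene carbon, with two substituents.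

Both barriers start from the reactant at its lowest located minimum; B3LYP-D3(BJ)/def2-SVP is the level of geometries, harmonic frequencies and energies alike; the gas is ideal, 1 atm, 298.15 K; in this class one molecule passes through the saddle point. From electronic to Gibbs free energy a barrier adds three changes: zero-point energy, thermal enthalpy, and entropy times minus the temperature. This step's correction, -2.8 kcal/mol, is the barrier in free energy, 33.5 kcal/mol, less the electronic barrier, 36.3 kcal/mol. Taken alone the entropy term amounts to -0.7 kcal/mol; with one molecule, translation is kept and rotation nearly so, and what changes is vibration. 106 of this class's steps give a median correction of -2.3 kcal/mol; their middle four fifths span -3.0 kcal/mol to -1.3 kcal/mol; the step told here lies inside that range. An estimate for a further step of the class: its electronic barrier with 2.3 kcal/mol taken off, give or take 1.0 kcal/mol; at least four counted steps in five bear that out. 36.3 kcal/mol less 2.3 kcal/mol leaves 34.0 kcal/mol; computed: 33.5 kcal/mol; the gap, 0.5 kcal/mol, lies inside the margin.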